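The drawn structure is `[CH2:8]1[CH2:3][CH2:9][C@@H:1]([CH2:2][N:7]1[C:5]([CH2:4]n1c(C)cc(n1)C)=O)[C:6](c1cc(OC(C)C)ccc1)=O`. At one end lies a pyrazole ring bearing methyl groups; one of its ring nitrogens carries the methylene C4, and C4 is bonded to the amide carbonyl carbon C5. C5 is bonded to N7, the nitrogen of a piperidine ring. On C1 of that ring sits the ketone carbon C6, which leads to a benzene ring with an isopropoxy group at the meta position. The source of structures and energies is OrbMol v2, a neural network potential. The moving part is the ring path C8-C3-C9-C1-C2-N7, with the amide on N7 and the ketone on C1 beside it. What happens here is a piperidine ring passing out of its chair. Which shapes does the ring take, where does C6 point, how far does the amide turn about C5-N7, and what energy does the passage cost? From the chair the ring passes to a twist-boat. In the chair, C6 on C1 is equatorial. The potential stands in for ωB97M-V/def2-TZVPD. At the top of the barrier the ring's puckering amplitude comes to 0.55 Å; it is 0.55 Å in the chair and 0.76 Å in the twist-boat. The twist about C5-N7 (zero when flat) is about 15° at the top of the barrier. Energies are gas-phase electronic energy, measured from the starting minimum. The path from the chair crosses a saddle point 4.3 kcal/mol above the start. One starting conformer underlies the barrier. The second minimum sits 1.5 kcal/mol below the first. From that minimum the ring meets a barrier of 5.8 kcal/mol for the way back. The step ends before the opposite chair, which was left out.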